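In `COC/[C:8]([CH3:7])=[CH:6]/[C:9](C)=[O:4]>>COC[C:8](=[CH2:7])/[CH:6]=[C:9](/C)[OH:4]`, the bond to break is H7-C7 and the bond to make is H7-O4. The hydrogen leaves the methyl group on C8 and ends up on the carbonyl oxygen O4. The carbon skeleton has to rearrange around that change: C7-C8 rises to a double bond, C8-C6 drops to a single bond, C6-C9 rises to a double bond and C9-O4 drops to a single bond. The methoxymethyl group on C8 is carried along untouched. As drawn, from left to right, this step is a [1,5] sigmatropic shift of hydrogen from a methyl group, cis to the carbonyl group, to the oxygen of an enone or enal, giving a dienol.

I want to plan around a number, so I have some plain questions. How high is the barrier for this step? What is the energy gap between the two ends? And how far do those two figures differ from one level of theory to another?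

The saddle point and the minima on both sides were optimised at B3LYP-D3(BJ)/def2-SVP, and every other level here is a single point on those geometries. The level is B3LYP-D3(BJ)/def2-SVP in the gas phase, the energies are given in electronic energy and a barrier is counted from the reactant at its lowest located minimum, unless something else is named. For moving H7 across to O4, the calculation finds a 27.1 kcal/mol barrier at B3LYP-D3(BJ)/def2-SVP in the gas phase, in electronic energy, above the reactant at its lowest located minimum. The step as a whole comes with a 4.2 kcal/mol reaction energy at B3LYP-D3(BJ)/def2-SVP in the gas phase, in electronic energy, between the reactant and the product, each at its lowest located minimum.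

Now keep the functional and change the basis set. That single point yields a 28.2 kcal/mol barrier at B3LYP-D3(BJ)/def2-TZVP//B3LYP-D3(BJ)/def2-SVP in the gas phase, in electronic energy, above the reactant at its lowest located minimum. Its figure for the whole step is a 4.9 kcal/mol reaction energy at B3LYP-D3(BJ)/def2-TZVP//B3LYP-D3(BJ)/def2-SVP in the gas phase, in electronic energy, between the reactant and the product, each at its lowest located minimum.

Next, hold the basis set and change the functional. This single point arrives at a 25.4 kcal/mol barrier at PBE0-D3(BJ)/def2-SVP//B3LYP-D3(BJ)/def2-SVP in the gas phase, in electronic energy, above the reactant at its lowest located minimum. Going from B3LYP-D3(BJ)/def2-SVP to PBE0-D3(BJ)/def2-SVP//B3LYP-D3(BJ)/def2-SVP, in electronic energy in the gas phase, lowers the barrier, counted from the reactant at its lowest located minimum, by 1.7 kcal/mol. For the two ends of the step, the result is a 4.2 kcal/mol reaction energy at PBE0-D3(BJ)/def2-SVP//B3LYP-D3(BJ)/def2-SVP in the gas phase, in electronic energy, between the reactant and the product, each at its lowest located minimum.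

The remaining level changes the functional and the basis set in one go. Here the saddle point stands at a 30.3 kcal/mol barrier at ωB97X-D/6-311+G(d,p)//B3LYP-D3(BJ)/def2-SVP in the gas phase, in electronic energy, above the reactant at its lowest located minimum. Going from B3LYP-D3(BJ)/def2-SVP to ωB97X-D/6-311+G(d,p)//B3LYP-D3(BJ)/def2-SVP, in electronic energy in the gas phase, raises the barrier, counted from the reactant at its lowest located minimum, by 3.2 kcal/mol. The whole step then carries a 6.3 kcal/mol reaction energy at ωB97X-D/6-311+G(d,p)//B3LYP-D3(BJ)/def2-SVP in the gas phase, in electronic energy, between the reactant and the product, each at its lowest located minimum.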